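Notes to self on `C[CH:8]=[O:3].C/[CH:5]=[CH:7]\N>>C[C@@H:8]1[O:3][C@@H:7](N)[C@H:5]1C`. Start with what sits where. In `C[CH:8]=[O:3]` the carbonyl carbon C8 carries a methyl group and a hydrogen, and O3 is the carbonyl oxygen. In `C/[CH:5]=[CH:7]\N` the alkene carbon C5 carries a methyl group and a hydrogen, while C7 carries the amino group and a hydrogen. The product `C[C@@H:8]1[O:3][C@@H:7](N)[C@H:5]1C` is a ring of three carbons and one oxygen. C8 still holds its methyl group, C5 holds the other methyl group, and C7 now sits between O3 and the amino nitrogen.

Reading the bonds off the drawings: C8-C5 forms and O3-C7 forms. C7-C5 drops to a single bond, and C8-O3 drops to a single bond. At the saddle point the reacting atoms C8, O3, C7 and C5 form a ring of four atoms.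

The saddle point and the minima on both sides were optimised at B3LYP-D3(BJ)/def2-SVP. Every other level below is a single point on those structures. Open questions for these notes: how high is the barrier at the level that gave the structures? What does the dispersion term do to it? How does the number move when the level is changed?

The convention comes before any energy: unless something else is named, an energy here is an electronic energy at B3LYP-D3(BJ)/def2-SVP in the gas phase, and a barrier is counted from the separated molecules. For the climb to the four-atom ring the calculation gives a barrier in electronic energy above the separated molecules at B3LYP-D3(BJ)/def2-SVP in the gas phase that comes to 32.4 kcal/mol.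

Next, the same name with the dispersion correction taken off. There the calculation gives a barrier in electronic energy above the separated molecules at B3LYP/def2-SVP//B3LYP-D3(BJ)/def2-SVP in the gas phase that comes to 37.7 kcal/mol. Said as a shift, at B3LYP-D3(BJ)/def2-SVP, in electronic energy, the D3(BJ) dispersion term lowers the barrier, counted from the separated molecules, by 5.4 kcal/mol.

Now the two levels with the other basis set, one after another. For the carbonyl and alkene pair the calculation gives a barrier in electronic energy above the separated molecules at M06-2X/def2-TZVP//B3LYP-D3(BJ)/def2-SVP in the gas phase that comes to 33.5 kcal/mol. Against the starting value, going from B3LYP-D3(BJ)/def2-SVP to M06-2X/def2-TZVP//B3LYP-D3(BJ)/def2-SVP, in electronic energy in the gas phase, raises the barrier, counted from the separated molecules, by 1.1 kcal/mol.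

The remaining level is the range-separated one. Here the calculation gives a barrier in electronic energy above the separated molecules at ωB97M-V/def2-TZVP//B3LYP-D3(BJ)/def2-SVP in the gas phase that comes to 32.6 kcal/mol. For the comparison with the level of the structures, going from B3LYP-D3(BJ)/def2-SVP to ωB97M-V/def2-TZVP//B3LYP-D3(BJ)/def2-SVP, in electronic energy in the gas phase, moves the barrier, counted from the separated molecules, by 0.3 kcal/mol, which counts as about the same.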